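`C=C[N:5]=[N+:6]=[N-:2].FC(F)[C:3]#[CH:7]>>C=C[n:5]1[n:6][n:2][c:3](C(F)F)[cH:7]1`

`C=C[N:5]=[N+:6]=[N-:2].c1coc([C:3]#[CH:7])n1>>C=C[n:5]1[n:6][n:2][c:3](-c2ncco2)[cH:7]1`

Read from left to right, both reactions drawn here are of one class: each is a 1,3-dipolar cycloaddition of an azide to an alkyne.

Same in both: the azide is vinyl azide, with the vinyl group on N5, N6 in the middle of the nitrogen chain and N2 at its end. The alkyne is terminal in both, with a hydrogen on C7 and the substituent on C3. New bonds, for both reactions: N5-C7 forms and N2-C3 forms. Nothing is drawn as breaking. The three nitrogens stay linked as a chain, and the two alkyne carbons stay bonded to each other, their triple bond becoming a ring bond.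

The one changed group is the substituent on C3. In the difluoromethyl member it is a single carbon carrying two fluorines and a hydrogen. In the oxazol-2-yl member it is a five-membered ring holding one oxygen and one nitrogen, attached through the ring carbon between those two. Either way it sits directly on C3, an atom that takes on a new bond.

Each product has a five-membered triazole ring, running N5, N6, N2, C3, C7 and back to N5. The vinyl group stays on N5, the hydrogen stays on C7, and the changed group stays on C3.

At 1.0 kcal/mol or less a gap counts as too close to call; the numbers compared are electronic energies in the gas phase; the zero of both barriers is the separated molecules; one set of geometries, from B3LYP-D3(BJ)/def2-SVP, serves both levels.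

At B3LYP-D3(BJ)/def2-SVP the barrier is 12.6 kcal/mol for the difluoromethyl member and 14.4 kcal/mol for the oxazol-2-yl member: the two lie 1.8 kcal/mol apart, and the difluoromethyl member has the lower barrier.

At ωB97M-V/def2-TZVP one finds a barrier of 18.5 kcal/mol for the difluoromethyl member and of 20.0 kcal/mol for the oxazol-2-yl member: the two lie 1.5 kcal/mol apart, and the difluoromethyl member has the lower barrier.

Going from B3LYP-D3(BJ)/def2-SVP to ωB97M-V/def2-TZVP, the barrier of the difluoromethyl member moves by +5.9 kcal/mol, that of the oxazol-2-yl member by +5.6 kcal/mol; the oxazol-2-yl member's barrier less the difluoromethyl member's makes a gap of +1.8 kcal/mol before the change and of +1.5 kcal/mol after, a move of 0.3 kcal/mol.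

With 420 pairs of 327 reactions of this class counted, barriers move by 6.0 kcal/mol in the median, gaps by 0.4 kcal/mol, each taken without its sign; in eight of ten pairs the gap moves by 0.7 kcal/mol at most; counted over the 226 pairs whose gap is called at B3LYP-D3(BJ)/def2-SVP: the same order at ωB97M-V/def2-TZVP in 192, the other order in 1, too close to call in 33; the count holds this pair too.

If a further pair of this class is in question, carry the gap over from B3LYP-D3(BJ)/def2-SVP to ωB97M-V/def2-TZVP unchanged and allow 0.7 kcal/mol, which covers eight cases of ten; against a gap's 0.4 kcal/mol, a barrier's own median move is 6.0 kcal/mol: twice as much or more; what is counted is how the change of level carries through a pair, not the error of either level.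

This pair's gap moves by 0.3 kcal/mol, within the 0.7 kcal/mol that eight of ten keep; the pair's order holds: the difluoromethyl member has the lower barrier at B3LYP-D3(BJ)/def2-SVP and at ωB97M-V/def2-TZVP.

How often such an estimate holds was counted on some computed cases of the class; for further cases it may hold less often.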